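`C/[CH:6]=[CH:3]/[CH2:8][B-:4](F)(F)[N+:9](C1CC1)=[CH2:1]>>C[C@H:6]([CH2:1][N:9](C1CC1)[B:4](F)F)[CH:3]=[CH2:8]`

`COC(OC)[N+:9](=[CH2:1])[B-:4](F)(F)[CH2:8]/[CH:3]=[CH:6]/C>>COC(OC)[N:9]([CH2:1][C@H:6](C)[CH:3]=[CH2:8])[B:4](F)F`

Read from left to right, both reactions drawn here are of one class: each is a transfer of the allyl group from boron to the imine carbon within the adduct of an allylborane with an imine, over a ring of six, giving an aminoborane.

Same in both: the reacting skeleton. Each reactant carries a formal plus on N9 and a formal minus on B4. N9 is double-bonded to the methylene carbon C1, and B4 holds two fluorines and the methylene carbon C8. From C8 the chain runs to C3, then across the trans double bond to C6, which carries a methyl. Around the ring that closes: C1, N9, B4, C8, C3, C6.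

Bond changes, once for both: C6-C1 forms and C8-B4 breaks. C3-C8 rises to a double bond, while C6-C3 and N9-C1 each drop to a single bond.

One thing differs: the group on N9. The cyclopropyl member has a three-carbon ring there, joined through one ring carbon. The dimethoxymethyl member has a carbon bearing one hydrogen and two methoxy groups. In both, the group sits on a ring atom, next to C1, where the new bond forms, and next to B4, where the old one breaks.

Products: each member gives an aminoborane. N9 is neutral and bears C1, its group and B4, and B4 keeps both fluorines. C1 is joined to C6, which holds the methyl and the terminal alkene C3-C8.

The kind of energy and the medium stay the same throughout: electronic energy, in the gas phase; at 1.0 kcal/mol or less a gap counts as too close to call; either member's barrier starts from the reactant at its lowest located minimum; no structure is optimised anew for either level: the geometries are those of B3LYP-D3(BJ)/def2-SVP. Each member's transition state is a boat; the chair paths are not compared here.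

At B3LYP/def2-SVP the calculation gives 14.5 kcal/mol for the cyclopropyl member and 10.8 kcal/mol for the dimethoxymethyl member; the dimethoxymethyl member's is the lower by 3.7 kcal/mol.

The cyclopropyl member's barrier stands at 11.8 kcal/mol and the dimethoxymethyl member's at 8.7 kcal/mol at B3LYP-D3(BJ)/def2-SVP; between the two lies a gap of 3.1 kcal/mol, the dimethoxymethyl member being the lower.

The cyclopropyl member's barrier moves by -2.7 kcal/mol from B3LYP/def2-SVP to B3LYP-D3(BJ)/def2-SVP, the dimethoxymethyl member's by -2.1 kcal/mol; the gap between the two, counted as the dimethoxymethyl member's barrier less the cyclopropyl member's, changes from -3.7 kcal/mol to -3.1 kcal/mol, by 0.6 kcal/mol.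

Among 213 counted pairs that 158 reactions of the class form, barriers move by 1.5 kcal/mol in the median, gaps by 0.4 kcal/mol, each taken without its sign; in eight of ten pairs the gap moves by 1.4 kcal/mol at most; taken over the 131 pairs whose gap is called at B3LYP/def2-SVP: the same order at B3LYP-D3(BJ)/def2-SVP in 116, the other order in none, too close to call in 15; this pair is among those counted.

If a further pair of this class is in question, the gap at B3LYP-D3(BJ)/def2-SVP is usually found within 1.4 kcal/mol of the gap at B3LYP/def2-SVP; against a gap's 0.4 kcal/mol, a barrier's own median move is 1.5 kcal/mol: twice as much or more; none of these numbers says how accurate either level is.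

Worked on this pair: a move of 0.6 kcal/mol, within the allowance of 1.4 kcal/mol; the dimethoxymethyl member has the lower barrier at B3LYP/def2-SVP and at B3LYP-D3(BJ)/def2-SVP alike: the order holds.

How often such an estimate holds was counted on some computed cases of the class; for further cases it may hold less often.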